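`C/[N:8]=[CH:1]/[O:3][CH:4]=O>>C[N:8]([CH:1]=[O:3])[CH:4]=O`

`C/[N:8]=[CH:1]/[O:3][C:4](=O)c1ccc(Br)cc1>>C[N:8]([CH:1]=[O:3])[C:4](=O)c1ccc(Br)cc1`

As drawn, from left to right, either reaction is a Mumm rearrangement.

Same skeleton in both: a methyl group on N8, N8 double-bonded to C1, C1 carrying one hydrogen and single-bonded to O3, and O3 single-bonded to C4, a carbonyl carbon with its own doubly bonded oxygen. Each reactant is an imidate-type chain with an acyl group on its single-bonded oxygen. The bond changes are shared as well: N8-C4 forms and O3-C4 breaks. C1-O3 rises to a double bond, and C1-N8 drops to a single bond. The carbonyl on C4 stays a carbonyl throughout.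

Now the difference. In the hydrogen member, C4 carries a hydrogen, which makes its acyl group a formyl group. In the 4-bromophenyl member, C4 carries a benzene ring, with bromine on the ring position opposite the carbon bonded to C4. This group is the one change, and it stands directly on C4, an atom that gains one bond and loses another.

Each product is an imide: N8 carries the methyl group, the C1 formyl group with O3 as its oxygen, and the C4 acyl group. In the hydrogen member's product, both acyl groups on N8 are formyl groups; in the 4-bromophenyl member's product, the C4 acyl group bears the 4-bromophenyl group.

At 1.0 kcal/mol or less a gap counts as too close to call; both members' barriers are counted from the reactant at its lowest located minimum; no structure is optimised anew for either level: the geometries are those of B3LYP-D3(BJ)/def2-SVP; the barriers are told in electronic energy, in the gas phase.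

At B3LYP/def2-SVP the calculation gives 23.0 kcal/mol for the hydrogen member and 24.6 kcal/mol for the 4-bromophenyl member; between the two lies a gap of 1.6 kcal/mol, the hydrogen member being the lower.

At B3LYP-D3(BJ)/def2-SVP one finds a barrier of 22.8 kcal/mol for the hydrogen member and of 22.7 kcal/mol for the 4-bromophenyl member; with 0.1 kcal/mol between the two, the barriers are too close to call.

The hydrogen member's barrier moves by -0.2 kcal/mol from B3LYP/def2-SVP to B3LYP-D3(BJ)/def2-SVP, the 4-bromophenyl member's by -1.9 kcal/mol; the gap, the 4-bromophenyl member's barrier less the hydrogen member's, goes from +1.6 kcal/mol to -0.1 kcal/mol: a move of 1.7 kcal/mol.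

Among 136 counted pairs that 109 reactions of the class form, barriers move by 1.3 kcal/mol in the median, gaps by 0.6 kcal/mol, each taken without its sign; in eight of ten pairs the gap moves by 1.4 kcal/mol at most; counted over the 92 pairs whose gap is called at B3LYP/def2-SVP: the same order at B3LYP-D3(BJ)/def2-SVP in 67, the other order in none, too close to call in 25; this pair is one of those counted.

For a further pair of this class, the gap at B3LYP-D3(BJ)/def2-SVP is usually found within 1.4 kcal/mol of the gap at B3LYP/def2-SVP; a single barrier is another matter: its median move, 1.3 kcal/mol, is at least twice the gap's, 0.6 kcal/mol; how true either level is lies outside these numbers.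

The gap of this pair moves by 1.7 kcal/mol, which lies beyond the 1.4 kcal/mol of eight in ten; the hydrogen member has the lower barrier at B3LYP/def2-SVP; at B3LYP-D3(BJ)/def2-SVP the two are too close to call.

How often such an estimate holds was counted on some computed cases of the class; for further cases it may hold less often.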